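`CC(=O)/[CH:2]=[N+:5](/C)[O-:3].CO[CH:9]=[CH2:6]`

The ring in which the bonds change has five atoms: C2, N5 and O3 of the first partner, C6 and C9 of the second. The first partner is `CC(=O)/[CH:2]=[N+:5](/C)[O-:3]`. In it C2 bears a hydrogen and an acetyl group and is drawn with a double bond to N5; N5 carries a methyl group and a formal positive charge, and O3 on N5 carries the formal negative charge. The second partner is `CO[CH:9]=[CH2:6]`, in which the methoxy group stands on C9 and C6 is the methylene end of the double bond. The product is `CO[C@H:9]1[C@@H:2](C(C)=O)[N:5](C)[O:3][CH2:6]1`, a saturated five-membered ring that holds one nitrogen and one oxygen side by side.

Reading reactants against product gives the list of changes. C2-C9 forms, and O3-C6 forms. C2-N5 drops to a single bond, and so does C9-C6. N5 and O3 stay joined, and both formal charges are gone in the product. The methoxy-bearing carbon C9 ends next to the acetyl-bearing carbon C2, while the methylene carbon C6 ends on the oxygen O3. The transition state treated here has the exo shape, with the first partner s-trans.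

Three questions are open. Does the path pass through any intermediate stage? Where on the path does the transition state lie? How high is it?

Two conventions are needed for the walk along the path. For the bonds, by bond order is meant the Wiberg bond order in the IAO basis. For the heights, energies are given in electronic energy at B3LYP-D3(BJ)/def2-SVP in the gas phase, unless something else is named, and a barrier is counted from the complex of the two partners.

The place to start is the reactant end of the stretch, with the two gaps that are to close, carbon to carbon and oxygen to carbon. There, 1% into the stretch of the path in which the bonds change, the electronic energy at B3LYP-D3(BJ)/def2-SVP in the gas phase stands at 7.3 kcal/mol above the complex of the two partners; C2-C9 is 2.78 Å long (bond order 0.05), O3-C6 is 2.51 Å long (0.06).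

On the shape of the whole route, the path runs in one stage. As for the location of the top, the transition state comes at 51% of the stretch of the path in which the bonds change, and judged by how far the bond changes have come, the transition state is central. The two new bonds each have a midpoint of their own: C2-C9 is half changed at 59% of the stretch of the path in which the bonds change, and O3-C6 is half changed at 54% of that stretch.

The height of the top is the next quantity. The saddle point corresponds to a barrier in electronic energy above the complex of the two partners at B3LYP-D3(BJ)/def2-SVP in the gas phase that comes to 20.6 kcal/mol. A single-point energy on the same geometries yields a barrier in electronic energy above the complex of the two partners at ωB97M-V/def2-TZVP//B3LYP-D3(BJ)/def2-SVP in the gas phase that comes to 23.1 kcal/mol.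

What remains is the product side of the top, where the same two distances and their bond orders are again the things to look at, along with the energy relative to the starting complex. On that side, 74% into the stretch of the path in which the bonds change, the electronic energy at B3LYP-D3(BJ)/def2-SVP in the gas phase stands at 11.6 kcal/mol above the complex of the two partners; C2-C9 is 2.00 Å long (bond order 0.65), O3-C6 is 1.71 Å long (0.75).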